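You start with the bonds that have to be made and broken in `C/[N:6]=[CH:5]/[N-:7][N+:9]#[C:2]C(F)(F)F>>C[n:6]1[cH:5][n:7][n:9][c:2]1C(F)(F)F`. The step drawn here, read from left to right, is a ring closure of an N-imidoyl nitrile imine to a 4H-1,2,4-triazole. So what has to be made? One new bond, C2-N6. And what has to be broken? Nothing: every bond of the reactant is still there in the product, though some of them change their drawn order.

Take the reactant atom by atom. You have an open chain of five labelled atoms, running C2, N9, N7, C5, N6. C2 is triply bonded to N9. N9 carries a formal plus charge and is singly bonded to N7. N7 carries a formal minus charge and is singly bonded to C5. C5 is doubly bonded to N6.

Now look at the two ends of that chain. What sits on them? C2 bears the trifluoromethyl group, and N6 bears the methyl group. C5, next to N6, bears a hydrogen, while N7 and N9 bear no substituent at all.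

Join the two ends and a ring appears. Count its atoms in the product: five, namely N6, C5, N7, N9 and C2. The two formal charges are gone there, and the product is neutral as drawn.

What happens to the remaining bonds? Write the product ring with localised bonds and you can read them off. C5-N6 drops to a single bond. N7-C5 rises to a double bond. C2-N9 goes from a triple bond to a double bond. The nitrogen-nitrogen bond stays single in that drawing.

And the substituents? The methyl group stays on N6, the trifluoromethyl group stays on C2, and the hydrogen stays on C5. The new bond makes the two substituted atoms neighbours in the ring, so the nitrogen with the methyl group now stands right beside the carbon with the trifluoromethyl group.

A bond's progress is the share made of its change in Wiberg bond order from end to end of the path; the energies, electronic, in the gas phase, at B3LYP-D3(BJ)/def2-SVP, count from the minimum at the reactant end of the path. This step's barrier is 6.7 kcal/mol and its reaction energy -60.8 kcal/mol. At the saddle point C2-N6 measures 2.47 Å (bond order 0.20). There the forming bond has come 12% of its way; in its class, 39 steps computed alike, the median is 11% and eight of ten lie between 10% and 12%: this step lies at the upper edge of that span, within a point of its end. Of these steps the half with a reaction energy of -50.8 kcal/mol or under has its saddle points at a median of 11%, the other half at 11%: within a point of each other: in this class the two halves do not part; this step is of the more downhill half. Three classes, computed alike and ordered by their median reaction energies, each with that median and, behind it, the median of how far the bonds have come at its saddle points: this step's own class, 39 steps: -50.8 kcal/mol, 11%; 206 steps of the kind a propargyl Claisen-type [3,3]-sigmatropic rearrangement to an allene: -23.6 kcal/mol, 39%; 110 steps of the kind a Chugaev elimination: +5.0 kcal/mol, 46%. On a next step of this step's class allow for one point to either side of the class's median: eight of ten or more of its steps lie within that. This step's reaction energy is better taken from ωB97M-V/def2-TZVP, which on the same geometries gives -69.3 kcal/mol. At ωB97M-V/def2-TZVP the median reaction energy for this step's class would be about -59 kcal/mol in place of -50.8 kcal/mol.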